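One group differs, and only one. The propanoyl member is `CCC(=O)c1ccccc1O/C(C)=N/C`; the methoxycarbonyloxy member is `C/N=C(\C)Oc1ccccc1OC(=O)OC`. Both run the same kind of step, and I write it out once for the propanoyl member: `CCC(=O)c1cccc[c:8]1[O:3]/[C:5](C)=[N:2]/C>>CCC(=O)c1cccc[c:8]1[N:2](C)[C:5](C)=[O:3]`.

I read the drawing. C8 is the ring carbon that holds O3, O3 is bonded to C5, and C5 carries N2 by a double bond. In the step, C8-N2 forms and C8-O3 breaks. O3-C5 rises to a double bond, and C5-N2 drops to a single bond. The varied group is attached to the ring carbon next to C8. That neighbour neither gains nor loses a bond. The change is next to a reacting atom, at neither end of a changing bond.

Three things are open for me. How high is the barrier in each member? What happens at C8, which gains one bond and loses another? Does the new group alter the balance between C8-N2 and C8-O3?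

The barrier comes before anything else. Energies are given in electronic energy at ωB97M-V/def2-TZVP//B3LYP-D3(BJ)/def2-SVP in the gas phase, unless something else is named, and a barrier is counted from the reactant at its lowest located minimum. In the calculation, going from the propanoyl member to the methoxycarbonyloxy member raises the barrier in electronic energy above the reactant at its lowest located minimum at ωB97M-V/def2-TZVP//B3LYP-D3(BJ)/def2-SVP in the gas phase by 5.7 kcal/mol, from 34.4 kcal/mol to 40.1 kcal/mol.

That is my starting fact. Now I look at each transition state, one member beside the other. By bond order is meant the Wiberg bond order in the IAO basis, by charge the IAO charge, at B3LYP-D3(BJ)/def2-SVP. The transition state is central in both members.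

I take C8-N2 and C8-O3 in turn, the two bonds at the carbon beside the varied group. Which of them has come further in the propanoyl member? At the transition state of the propanoyl member, C8-N2 is further along than C8-O3. How evenly do the bonds change in each member? The synchronicity at the transition state of the methoxycarbonyloxy member, 0.86, is larger than that at the transition state of the propanoyl member, 0.68. Shared ground comes next, and the two members are about the same in the mean share of their change in bond order that the two forming and breaking bonds have made and the charge on N2, all at the transition state.

Where does each step end? As computed, the reaction energy in electronic energy between the separate, relaxed molecules of the two sides at ωB97M-V/def2-TZVP//B3LYP-D3(BJ)/def2-SVP in the gas phase for the propanoyl member, -18.9 kcal/mol, is higher than that for the methoxycarbonyloxy member, -21.0 kcal/mol.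

I come back to the reacting atoms at the transition state. O3 is the atom whose bond to C8 breaks. The charge on O3 at the transition state of the propanoyl member, -0.35 e, is more positive than that at the transition state of the methoxycarbonyloxy member, -0.38 e. C8 is the atom beside the varied group. The charge on C8 at the transition state of the propanoyl member, 0.28 e, is more positive than that at the transition state of the methoxycarbonyloxy member, 0.23 e.

Does the charge on C8 go along with the barrier here?

In this pair the lower barrier in electronic energy above the reactant at its lowest located minimum at ωB97M-V/def2-TZVP//B3LYP-D3(BJ)/def2-SVP in the gas phase goes with the more positive charge on C8 at the transition state.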